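Straight from the drawing: `COCC[C:8]#[CH:1].C[BH:7]C>>COCC/[CH:8]=[CH:1]/[B:7](C)C`. The step drawn here, read from left to right, is a hydroboration of an alkyne by a free monomeric borane, boron and hydrogen adding to one side over four centres.

Note to self, start with what sits at the reacting atoms. C1 is the terminal alkyne carbon and carries one hydrogen of its own. C8 is the internal alkyne carbon, and two methylene groups separate it from the ether oxygen of the methoxy end. The left side has two molecules: the alkyne `[CH:1]#[C:8]CCOC` and dimethylborane `C[BH:7]C`, whose B7 carries two methyl groups along with H7. The right side has one molecule, the alkenylborane `COCC/[CH:8]=[CH:1]/[B:7](C)C`. Two bonds are new: C1-B7 forms, putting boron on the terminal carbon, and C8-H7 forms, putting the hydrogen from boron on the internal carbon. One bond is gone: B7-H7 breaks. C1-C8 is drawn triple on the left and double on the right. In the product, the chain on C8 and the boron on C1 are drawn trans across that double bond, with H7 on the same side as B7.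

The geometries, the harmonic frequencies and the energies all come from one level, B3LYP-D3(BJ)/def2-SVP in the gas phase; the two reaction energies told here are taken between the separate, relaxed molecules of the two sides, as the product side's energy less the reactant side's; in this class two molecules become one; each species counts as an ideal gas at 1 atm, 298.15 K. This step's reaction energy is -53.4 kcal/mol in electronic energy and -38.1 kcal/mol in free energy: a correction of +15.3 kcal/mol. +11.4 kcal/mol is the entropy term by itself: two freely moving molecules have become one, which trades translation and rotation for vibration; the rest of the correction, +3.9 kcal/mol, is zero-point energy and thermal enthalpy. Leaving the class aside and counting all 22,021 computed steps in which two molecules become one, none larger than 28 non-hydrogen atoms, the corrections centre on a median of +18.1 kcal/mol, with four in five between +16.1 kcal/mol and +19.7 kcal/mol; for a step whose class is not counted, that gives: electronic reaction energy plus 18.1 kcal/mol, margin 2.0 kcal/mol. The margin is too narrow for some kinds of joining, though, whose correction is only about 15 kcal/mol. In this one class 104 steps are counted: median correction +15.4 kcal/mol, four fifths of them between +13.8 kcal/mol and +16.6 kcal/mol; this step's own correction lies inside that range. Knowing the class sharpens the estimate: add 15.4 kcal/mol to the electronic reaction energy of a further step to reach the one in free energy, margin 1.6 kcal/mol (how far that range reaches from its median); such a margin covers the correction alone and says nothing of how accurate either reaction energy is. For this step the coarser estimate is -35.3 kcal/mol, the computed value -38.1 kcal/mol: 2.8 kcal/mol away, outside the coarser rule's margin of 2.0 kcal/mol. The class's rule yields -53.4 kcal/mol plus 15.4 kcal/mol, that is -38.0 kcal/mol, and leaves 0.1 kcal/mol to the computed -38.1 kcal/mol: inside the class's margin of 1.6 kcal/mol; the nearer estimate is the class's.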